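What do the drawn structures say before any energy is asked for? In `[CH:8]#[N+:6][CH2-:2]` a formally negative methylene end C2 and a carbon C8 bearing one hydrogen flank a formally positive N6. In `CO[C:5](C)=[CH2:3]` the alkene carbon C5 carries a methyl group and a methoxy group, while C3 is an unsubstituted methylene end. The product `CO[C@@:5]1(C)[CH:8]=[N:6][CH2:2][CH2:3]1` is a five-membered ring. C8-C5 forms, C2-C3 forms, C8-N6 drops from a triple to a double bond, and C5-C3 drops to a single bond.

What would one expect from that alone? The forecaster reasoned that the dipole is strongly nucleophilic and would react fastest with alkenes that accept electrons. It reasoned that the methoxy group pushes density into the alkene, and that this mismatch should push the barrier up. The forecaster thought that the fully substituted C5 would add a further cost. It reasoned that the parent dipole is itself high in energy, so the addition should remain fairly easy. For the reaction energy, the forecaster argued that one pi bond and the weak pi system of the dipole would be traded for two sigma bonds and a carbon-nitrogen double bond. It expected a very exothermic step, and it expected the quaternary centre and the lost conjugation of the alkene to take a little away.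

Which number is meant by the barrier? A convention has to be fixed: unless something else is named, an energy here is an electronic energy at ωB97M-V/def2-TZVP on geometries from B3LYP-D3(BJ)/def2-SVP in the gas phase, and a barrier is counted from the separated molecules. For the saddle point the calculation finds a 13.6 kcal/mol barrier in electronic energy above the separated molecules at ωB97M-V/def2-TZVP//B3LYP-D3(BJ)/def2-SVP in the gas phase. On that height, the blind forecast of 10.0 kcal/mol for the barrier in electronic energy above the separated molecules at ωB97M-V/def2-TZVP//B3LYP-D3(BJ)/def2-SVP in the gas phase lies 3.6 kcal/mol under the calculated value. The two sides of the step are separated by a -69.5 kcal/mol reaction energy in electronic energy between the separate, relaxed molecules of the two sides at ωB97M-V/def2-TZVP//B3LYP-D3(BJ)/def2-SVP in the gas phase. The blind forecast of -54.0 kcal/mol for the reaction energy in electronic energy between the separate, relaxed molecules of the two sides at ωB97M-V/def2-TZVP//B3LYP-D3(BJ)/def2-SVP in the gas phase lies 15.5 kcal/mol over the calculated value.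

What changes when the vibrations are counted? With zero-point energy, going from electronic energy to electronic energy with zero-point energy at B3LYP-D3(BJ)/def2-SVP in the gas phase raises the barrier, counted from the separated molecules, by 1.2 kcal/mol. The enthalpy of activation is the difference in enthalpy between the saddle point and the starting molecules, with thermal energy included beside the zero-point energy. For this step it comes out as a 14.2 kcal/mol barrier in enthalpy above the separated molecules at ωB97M-V/def2-TZVP//B3LYP-D3(BJ)/def2-SVP in the gas phase. Next in line is a 26.5 kcal/mol barrier in free energy (harmonic, 1 atm) above the separated molecules at ωB97M-V/def2-TZVP//B3LYP-D3(BJ)/def2-SVP in the gas phase. Treating the low modes differently leads to a 26.8 kcal/mol barrier in free energy (low modes after Grimme, 1 atm) above the separated molecules at ωB97M-V/def2-TZVP//B3LYP-D3(BJ)/def2-SVP in the gas phase. With the other standard state the harmonic value is a 24.6 kcal/mol barrier in free energy (harmonic, 1 M) above the separated molecules at ωB97M-V/def2-TZVP//B3LYP-D3(BJ)/def2-SVP in the gas phase.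

And what do other levels make of the same geometries? Side by side, keeping the structures of the saddle point and of the minima on both sides as B3LYP-D3(BJ)/def2-SVP gave them, the barrier in electronic energy above the separated molecules in the gas phase is 10.7 kcal/mol at B3LYP-D3(BJ)/def2-SVP, 12.2 kcal/mol at M06-2X/6-311+G(d,p), 10.6 kcal/mol at M06-2X/6-31G(d), 13.1 kcal/mol at ωB97X-D/def2-SVP and 13.6 kcal/mol at ωB97M-V/def2-TZVP. Against the geometry's own level, going from B3LYP-D3(BJ)/def2-SVP to ωB97X-D/def2-SVP//B3LYP-D3(BJ)/def2-SVP, in electronic energy in the gas phase, raises the barrier, counted from the separated molecules, by 2.4 kcal/mol.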